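Which bonds break and which bonds change in `COc1ccc([C:1]2=[C:4](C)[CH2:9][S@:6](=O)[O:5][CH2:7]2)cc1>>COc1ccc([C:1]([C:4](C)=[CH2:9])=[CH2:7])cc1.O=[S:6]=[O:5]`, and what stands at the reacting atoms?

The two bonds that break are C9-S6 and C7-O5. C9-C4 rises to a double bond, C1-C7 rises to a double bond, O5-S6 rises to a double bond, and C4-C1 drops to a single bond.

The step drawn here, read from left to right, is a retro-hetero-Diels-Alder loss of sulfur dioxide from a sultine to a diene.

The sultine `COc1ccc([C:1]2=[C:4](C)[CH2:9][S@:6](=O)[O:5][CH2:7]2)cc1` is a six-membered ring of C1, C4, C9, S6, O5 and C7, with its one carbon-carbon double bond between C1 and C4. C7 and C9 are methylene carbons: C7 links C1 to O5, and C9 links C4 to S6. C9-S6 is a carbon-sulfur bond and C7-O5 a carbon-oxygen bond, and the ring atoms S6 and O5 are neighbours between them. S6 carries C9, O5 and a further oxygen by a double bond, and it is a stereocentre as drawn. C1 bears the para-methoxyphenyl group, which gives it three carbon neighbours: C4, C7 and the attached aryl carbon. C4 bears the methyl group, and its three carbon neighbours are C1, C9 and the methyl carbon.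

The diene `[CH2:9]=[C:4](C)[C:1](=[CH2:7])c1ccc(OC)cc1` is an open chain that runs C9, C4, C1, C7, with a methylene carbon at each end and the two substituents on its inner carbons. The second product, `O=[S:6]=[O:5]`, consists of S6 with O5 and the further oxygen, and it holds no carbon.

One set of geometries, optimised at B3LYP-D3(BJ)/def2-SVP, serves both levels; a reaction energy is the difference between the separate, relaxed molecules of the two sides; the energies are electronic, in the gas phase.

The reaction energy of this step is 17.2 kcal/mol at B3LYP-D3(BJ)/def2-SVP, 10.8 kcal/mol at ωB97M-V/def2-TZVP, a shift of -6.4 kcal/mol.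

Over 326 counted steps of this class, the shift has a median of -5.8 kcal/mol, eight of ten from -6.9 kcal/mol to -4.1 kcal/mol; this step, one of those counted, lies inside that span.

As to a further step of the class, the estimate of the reaction energy at ωB97M-V/def2-TZVP is the value at B3LYP-D3(BJ)/def2-SVP less 5.8 kcal/mol, allowing 1.7 kcal/mol, that span's farthest reach from its median; what the margin covers is the shift's spread among the counted steps, not the error of either level.

Applied to this step, the rule turns 17.2 kcal/mol into 11.4 kcal/mol (less 5.8 kcal/mol), where ωB97M-V/def2-TZVP gives 10.8 kcal/mol, a gap of 0.6 kcal/mol, inside the margin.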